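Which bonds have to be made and which broken, named by atom label, to get from the left side to the right side of `Br[C:7]([CH:4]=[CH2:1])=[CH2:3].CC(C)(C)[C:6](c1ccccc1)=[S:2]>>CC(C)(C)[C@@:6]1(c2ccccc2)[CH2:1][CH:4]=[C:7](Br)[CH2:3][S:2]1`?

As drawn, from left to right, this step is a hetero-Diels-Alder reaction of a diene with a thiocarbonyl compound.

Two bonds form, C1-C6 and C3-S2. No pair of atoms bonded on the left is parted on the right. The drawing shows a reshuffling of double bonds: C1-C4 drops to a single bond, C7-C3 drops to a single bond, C6-S2 drops to a single bond, and C4-C7 rises to a double bond.

What are the two molecules on the left? The diene is an open chain of four carbons, running C1, C4, C7, C3, with one bromine, on C7. In the thiocarbonyl compound, C6 carries the sulfur S2, a tert-butyl group and a phenyl ring.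

What sits at the atoms that take up the new bonds? C1 and C3, the two ends of the chain, are methylene carbons with two hydrogens each. C6 has no hydrogen, and its two carbon groups stay on it in the product. S2 carries nothing besides C6 on the left.

What is the molecule on the right? It is a single ring of six atoms, running S2, C3, C7, C4, C1, C6 and back to S2. The bromine stands on a ring carbon of the double bond. C6 is a stereocentre, bonded to S2, C1 and the two groups, and the product is drawn with one configuration there.

Electronic energies in the gas phase are used throughout; by reaction energy is meant the difference between the separate, relaxed molecules of the two sides; the two levels differ in how the energy is computed, not in the structures: the geometries are those of B3LYP-D3(BJ)/def2-SVP.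

From B3LYP-D3(BJ)/def2-SVP to ωB97M-V/def2-TZVP this step's reaction energy goes from -33.0 kcal/mol to -35.9 kcal/mol, a shift of -2.9 kcal/mol.

For this class (160 counted steps), the median shift is -3.8 kcal/mol and eight of ten fall between -5.9 kcal/mol and -1.6 kcal/mol; among those counted, this step lies inside that span.

Given a further step of the class, take 3.8 kcal/mol off its reaction energy at B3LYP-D3(BJ)/def2-SVP to estimate the one at ωB97M-V/def2-TZVP, give or take 2.2 kcal/mol, that span's farthest reach from its median; what the margin covers is the shift's spread among the counted steps, not the error of either level; 2.2 kcal/mol of margin on a median of 3.8 kcal/mol is more than half: what carries to a further step is the direction of the shift more than its size.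

Worked on this step, -33.0 kcal/mol less 3.8 kcal/mol makes -36.8 kcal/mol; at ωB97M-V/def2-TZVP the calculation gives -35.9 kcal/mol, 0.9 kcal/mol away, inside the margin; without the median shift the two values lie 2.9 kcal/mol apart.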